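`CCCc1nnc2s[c:8](-[c:9]3c[nH][n:3][c:4]3-[c:2]3[cH:1]cc(Cl)c[c:5]3[Cl:6])nn12`

A pyrazole ring on the C4 side and a dichlorophenyl ring on the C2 side flank the moving bond in this compound: `CCCc1nnc2s[c:8](-[c:9]3c[nH][n:3][c:4]3-[c:2]3[cH:1]cc(Cl)c[c:5]3[Cl:6])nn12`. Around C4-C2, C9 bears an aryl ring, N3 is bare, C5 bears a chlorine and C1 bears a hydrogen. The source of energies and coordinates is a neural network potential named OrbMol v2. In the pyrazole, the nitrogen bonded to N3 carries the ring's hydrogen, and a CH unit links that nitrogen to C9. C9 is bonded to C8, a carbon of the thiadiazole in a fused pair of five-membered rings, a thiadiazole and a triazole. The triazole carries a propyl chain at its far end. In the phenyl ring, the second chlorine stands opposite C2. The motion is a rotation around the bond between two aromatic rings, by way of the flat form. The drawing leaves several questions open. Which atoms pair up as the rings pass each other? How far does the twist travel? How tight do the contacts become on each side of the pass? Does the bond C4-C2 change its length, and does the angle at C2 open to make room? How tall is the climb, and does either end lie lower? The shape comes first. In the flat form C9 lines up with C1, and N3 with C5. The passage with C9 facing C5 was not computed. The twist about C4-C2 passes from about 55° through 2° at the top to about 70°. At the top the torsion angle C9-C4-C2-C5 comes to -177°. At the top, where C9 meets C1, C8···H1 is down to 2.34 Å. Where N3 passes C5, the nearest approach is N3···Cl6 at 2.88 Å. C4-C2 stays at 1.48 Å throughout. The angle C4-C2-C5 is 123° at the outset, 125° at the top and 122° at the finish. The energies come next, and they answer the last two questions. Counting starts at the starting form, with gas-phase electronic energy. The path from the outset requires a climb of 9.2 kcal/mol to the saddle point. The path started from one initial conformer. The end minus the start is 0.8 kcal/mol, too little to call one the lower. The potential approximates ωB97M-V/def2-TZVPD.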